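Begin at the reactant end of the path, before any bond has started to change. The reaction as drawn is `N#CC[C@H:4]1[CH2:6][C:8](c2ccccc2)=[N:3]1>>N#CC/[CH:4]=[N:3]/[C:8](c1ccccc1)=[CH2:6]`.

What is the molecule on the left? Its core is a four-membered ring of one nitrogen and three carbons, running N3, C4, C6, C8 and back to N3. Within this ring, N3 is joined to C8 by a double bond and to C4 by a single bond. C6 is a methylene group, joined by single bonds to C4 and C8.

What does each of these atoms bear? C4 carries one hydrogen and a cyanomethyl group, and it is the molecule's one stereocentre, as drawn. The methylene of that group stands between C4 and the cyano group, which keeps the cyano group one atom away from the ring. C8 carries a phenyl group directly. C6 carries its two hydrogens, and N3 carries no substituent.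

What stands at the other end? The product is `[CH2:6]=[C:8](/[N:3]=[CH:4]/CC#N)c1ccccc1`, an open chain that runs C4, N3, C8, C6. C4 and N3 are joined by a double bond at one end of this chain, C8 and C6 by a double bond at the other, and a single bond joins N3 to C8. C6 has become a terminal methylene group. The phenyl group is still on C8, and the cyanomethyl group and the one hydrogen are still on C4, which is now a doubly bonded carbon and a stereocentre no longer.

The step drawn here, read from left to right, is a four-electron ring opening of a 1-azetine.

Which bonds change, then? C6-C4 breaks, and that is the one bond lost from the ring; no bond forms between atoms that were apart, and no hydrogen moves. C6-C4 and C8-N3 share no atom. The two remaining ring bonds each link one of these to the other. C6-C8 rises to a double bond. N3-C4 rises to a double bond. C8-N3 drops to a single bond.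

A bond's progress is the share made of its change in Wiberg bond order from end to end of the path; the energies, electronic, in the gas phase, at B3LYP-D3(BJ)/def2-SVP, count from the minimum at the reactant end of the path. This step's barrier is 34.2 kcal/mol and its reaction energy -1.1 kcal/mol. The saddle point has C6-C4 at 2.12 Å (bond order 0.57). The breaking bond has come 45% of its way at the saddle point; the 284 steps of its class computed alike show a median of 46%, eight of ten between 44% and 50%: this step lies at the lower edge of that span, within a point of its end. Halved at the median of their reaction energies, -6.2 kcal/mol, these steps show a median of 45% at the saddle points of the more downhill half and of 47% in the other half: in this class the bonds have come less far at the saddle points of the more downhill steps; this step is of the less downhill half. Beside two other classes computed alike, from the most downhill on, each with its median reaction energy and the median of how far the bonds have come at its saddle points: 273 steps of the kind a 1,3-dipolar cycloaddition of a nitrile imine to an alkene: -56.0 kcal/mol, 23%; 54 steps of the kind a ring closure of an alpha-diazoimine to a 1,2,3-triazole: -22.4 kcal/mol, 20%; this step's own class, 284 steps: -6.2 kcal/mol, 46%. In this step's class the bonds have come within 4 points of the class's median in eight of ten or more of the steps: so much to allow for on a next step of the class; less far the more downhill that next step is. On the same geometries the more reliable ωB97M-V/def2-TZVP gives this step a reaction energy of +2.8 kcal/mol. In electronic energy the step is therefore uphill, not downhill. At ωB97M-V/def2-TZVP the median reaction energy for this step's class would be about -1 kcal/mol in place of -6.2 kcal/mol.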